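Study note, from the drawing: `O=[c:1]1[o:7][n:4][c:2](-[c:5]2ccc(C(F)(F)F)o2)[o:6]1>>O=[C:1]=[O:7].FC(F)(F)c1cc[c:5]([N:4]=[C:2]=[O:6])o1`. C2 carries a furan ring through C5, and the ring carbon on the other side of the furan oxygen carries a trifluoromethyl group; C1, bonded to O6 and O7, carries the carbonyl oxygen. As drawn, from left to right, this step is a loss of carbon dioxide from a dioxazolone to an isocyanate (the Lossen type).

The reactant is a five-membered ring: C1, O7, N4, C2, O6 and back to C1. Three of the five ring atoms are heteroatoms, namely O7, N4 and O6, and the two carbons are C1 and C2. O7 links N4 to C1, and O6 links C1 to C2. N4 bears no substituent, and the ring bears no hydrogen. C2 has three neighbours: N4, O6 and C5. The furan keeps its two hydrogens on the two ring carbons between C5 and the carbon with the trifluoromethyl group.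

Three bonds break as drawn: N4-O7, C1-O6 and C5-C2. N4-O7 and C1-O6 are ring bonds, so the five-membered ring opens at two places; C5-C2 is the bond from that ring to the furan. One bond forms: C5-N4, so the furan carbon C5 bore C2 on the left and bears N4 on the right. C2-O6 rises to a double bond, and O7-C1 rises to a double bond. One molecule gives two. C1 leaves with O7 and the carbonyl oxygen as `O=C=O`, and C2 now bears double bonds to N4 and O6, the isocyanate group of `O=C=Nc1ccc(C(F)(F)F)o1`. The furan ring and its trifluoromethyl group are drawn unchanged on both sides.

Gas phase, electronic energies, barriers from the reactant at its lowest located minimum; the geometries come from B3LYP-D3(BJ)/def2-SVP. -3.9 kcal/mol: by so much this step's barrier moves from B3LYP-D3(BJ)/def2-SVP, 40.8 kcal/mol, to B3LYP-D3(BJ)/def2-TZVP, 36.9 kcal/mol. The class's own record, 213 steps computed alike: a median move of -4.0 kcal/mol, eight of ten from -4.5 kcal/mol to -3.1 kcal/mol: this step lies inside that span. What to allow for on a next step of this class computed alike: 0.9 kcal/mol around the barrier at B3LYP-D3(BJ)/def2-SVP with the class's median added, as in eight of ten or more of these steps. For this step the sum is 36.8 kcal/mol and the barrier at B3LYP-D3(BJ)/def2-TZVP 36.9 kcal/mol: 0.1 kcal/mol apart, within the allowance; taken as it is, the barrier at B3LYP-D3(BJ)/def2-SVP misses that at B3LYP-D3(BJ)/def2-TZVP by 3.9 kcal/mol; this step is one of the 213 steps counted.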